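We have on the board a five-membered ring with two nitrogen atoms, one of them carrying a hydrogen, and a methoxy group on a ring carbon. In the product the methoxy oxygen is drawn doubly bonded to the ring with a positive formal charge, and a negatively charged methylene end hangs on it.

`c1n[c:3](O[CH3:7])[cH:6][nH]1>>C1=N[C:3](=[O+][CH2-:7])[CH2:6]N1`

One hydrogen changes its place: C7-H7 breaks and C6-H7 forms.

Reactant end of the path, transition state, product end: in that order, the Wiberg orders (IAO basis, at B3LYP-D3(BJ)/def2-SVP) of the bonds that change: C6-H7 0.01, 0.66, 0.90; C7-H7 0.95, 0.27, 0.05; C3-C6 1.48, 1.11, 1.01.

C7-H7 is a bond of the methyl group and C6-H7 joins the same hydrogen to the ring carbon next to the one that bears the oxygen; between these two, none of the bonds that form or break is clearly ahead at the transition state: each has gone through 74% to 76% of its change in bond order.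

Over the bonds that form or break (C6-H7 and C7-H7), and not over those that only change their order, the synchronicity at the transition state comes to 0.99; at 1 all of them would have gone through the same share of their change in bond order.

In e, and once more in the order reactant end of the path, transition state, product end, the named atoms bear these IAO charges, at B3LYP-D3(BJ)/def2-SVP: C7 -0.17, -0.34, -0.33; H7 0.12, 0.13, 0.13; C6 -0.22, -0.21, -0.18; C3 0.26, 0.30, 0.25.

C7 is the methyl carbon, bonded to the oxygen, and it is the atom drawn with the negative formal charge in the product; in the computed charges the largest shift toward negative charge among the named atoms on the way to the transition state is C7's: 0.17 e.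

Most of the shift in charge on the named atoms is done by the transition state.

For the passage of H7 from the methyl carbon C7 to the ring carbon C6, the calculation gives us a barrier in electronic energy above the minimum at the reactant end of the path at ωB97M-V/def2-TZVP//B3LYP-D3(BJ)/def2-SVP in the gas phase that comes to 69.8 kcal/mol.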